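In the drawn reaction `C/[N+:7]([CH2-:4])=[CH:2]\C.CCCC[C:1]#[CH:6]>>CCCC[C:1]1=[CH:6][CH2:4][N:7](C)[C@H:2]1C`, the ylide `[CH2-:4]/[N+:7](C)=[CH:2]/C` offers C4 as a bare methylene end, a methyl group on N7, and a methyl group with one hydrogen on C2. On the alkyne `[CH:6]#[C:1]CCCC`, C6 carries hydrogen and C1 carries the chain. Two bonds form in the same step, C2-C1 and C4-C6, and the reacting atoms form a ring of five atoms at the transition state. As drawn, C2-N7 drops to a single bond. In the product `CCCC[C:1]1=[CH:6][CH2:4][N:7](C)[C@H:2]1C` the new ring keeps one double bond, between C1 and C6.

The five members share all of this. In every alkyne a methylene carbon stands on C1, and the varied group stands on that methylene. The propyl member has a plain carbon chain there. The oxazol-2-yl member `C#CCc1ncco1` and the 3-furyl member `C#CCc1ccoc1` have a ring there, joined through a ring carbon; in the oxazol-2-yl ring that carbon lies between nitrogen and oxygen. The methoxymethyl member `C#CCCOC` and the methoxycarbonyloxy member `C#CCOC(=O)OC` have open chains with oxygen in them. In the methoxycarbonyloxy member an oxygen is bonded directly to the methylene and bears a carbonyl group. In the methoxymethyl member a second methylene stands between the first one and the ether oxygen.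

From the structures alone one would expect electronics to order these barriers. The forecaster reasoned that the ylide would have a high-lying filled orbital, and it argued that the barrier should depend mainly on how low the empty orbital of the alkyne would lie. It expected the lowest barrier for the methoxycarbonyloxy member, with the pull on C1 strongest there. The oxazol-2-yl member should come next, its ring acting as a clear inductive acceptor. The 3-furyl member was expected in the middle, as a ring less withdrawing than the oxazol-2-yl ring but more polarising than a plain chain. The methoxymethyl member should be fourth, with the pull of its ether oxygen diluted over two carbons. The forecaster expected the highest barrier for the propyl member, a purely alkyl chain with no polar assistance.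

For the energies, the level is ωB97M-V/def2-TZVP//B3LYP-D3(BJ)/def2-SVP in the gas phase, the energies are given in electronic energy and a barrier is counted from the separated molecules, unless something else is named. In the order of the five, the blind forecast that the barriers would rise in the order the methoxycarbonyloxy member, the oxazol-2-yl member, the 3-furyl member, the methoxymethyl member and the propyl member holds as far as the calculation tells them apart: in rising order of the barrier in electronic energy above the separated molecules at ωB97M-V/def2-TZVP//B3LYP-D3(BJ)/def2-SVP in the gas phase: the methoxycarbonyloxy member, -5.0 kcal/mol; the oxazol-2-yl member, -3.9 kcal/mol; the 3-furyl member, -2.6 kcal/mol; the methoxymethyl member, -1.4 kcal/mol, and the propyl member, -0.9 kcal/mol, about the same. These values span a range of 4.1 kcal/mol between the lowest and the highest value of the barrier in electronic energy above the separated molecules at ωB97M-V/def2-TZVP//B3LYP-D3(BJ)/def2-SVP in the gas phase in the series.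

Now the reaction energies. Closing the ring gives a reaction energy of -91.4 kcal/mol in electronic energy between the separate, relaxed molecules of the two sides at ωB97M-V/def2-TZVP//B3LYP-D3(BJ)/def2-SVP in the gas phase for the propyl member. The calculation then has a reaction energy of -93.6 kcal/mol in electronic energy between the separate, relaxed molecules of the two sides at ωB97M-V/def2-TZVP//B3LYP-D3(BJ)/def2-SVP in the gas phase for the oxazol-2-yl member. Next stands a reaction energy of -91.6 kcal/mol in electronic energy between the separate, relaxed molecules of the two sides at ωB97M-V/def2-TZVP//B3LYP-D3(BJ)/def2-SVP in the gas phase for the methoxymethyl member. Alongside these comes a reaction energy of -94.6 kcal/mol in electronic energy between the separate, relaxed molecules of the two sides at ωB97M-V/def2-TZVP//B3LYP-D3(BJ)/def2-SVP in the gas phase for the methoxycarbonyloxy member. The remaining case carries a reaction energy of -93.5 kcal/mol in electronic energy between the separate, relaxed molecules of the two sides at ωB97M-V/def2-TZVP//B3LYP-D3(BJ)/def2-SVP in the gas phase for the 3-furyl member.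

Does the reaction energy go along with the barrier here?

Among the five members, in every pair that differs in both, the lower barrier in electronic energy above the separated molecules at ωB97M-V/def2-TZVP//B3LYP-D3(BJ)/def2-SVP in the gas phase goes with the lower reaction energy between the separate, relaxed molecules of the two sides; in two further pairs the barrier differs though the reaction energy does not.

The geometry of the transition state comes next. For how far each bond has come, bond orders are Wiberg bond orders in the IAO basis, at B3LYP-D3(BJ)/def2-SVP. In the optimised structures, the transition state is early in all five members. At the carbon that bears the varied chain, in rising order of the length of C2-C1 at the transition state: the methoxymethyl member, 2.58 Å, and the propyl member, 2.58 Å, and the 3-furyl member, 2.61 Å, and the oxazol-2-yl member, 2.61 Å, about the same; the methoxycarbonyloxy member, 2.67 Å. The other forming bond stands with C4-C6 at 2.54 Å at the transition state of the propyl member, C4-C6 at 2.54 Å at the transition state of the oxazol-2-yl member and C4-C6 at 2.55 Å at the transition state of the methoxymethyl member. The remaining two members show C4-C6 at 2.57 Å at the transition state of the methoxycarbonyloxy member and C4-C6 at 2.52 Å at the transition state of the 3-furyl member.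

How evenly do the two bonds change? C4-C6 and C2-C1 are about equally far along at the transition state of the methoxycarbonyloxy member, with a synchronicity of 0.91 at the transition state of the methoxycarbonyloxy member. C4-C6 and C2-C1 are about equally far along at the transition state of the propyl member, with a synchronicity of 0.95 at the transition state of the propyl member. In bond order, on average the two forming bonds stand at 14% of their change in bond order at the transition state of the methoxycarbonyloxy member, and on average the two forming bonds stand at 16% of their change in bond order at the transition state of the propyl member.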